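Which alkene can this chlorinated four-membered ring open to, and how high is the barrier on each path?

Let us start with the drawing, `CC(=O)O[C:5]1=[CH:1][C:3](=O)[C@@H:6]1Cl`. The ring holds four carbons: C1, C3, C5 and C6. C3 carries the carbonyl oxygen. C5 carries the acetoxy group through its ester oxygen, and C1 carries a hydrogen, with a double bond drawn between C1 and C5. C6 lies between C5 and C3, and it carries a chlorine and a hydrogen. The partner drawing, `CC(=O)O[C:5]1=[CH:1][C:3](=O)[C@H:6]1Cl`, has the same connections and the opposite configuration at C6. The two reactants are mirror images, but the hand drawn is arbitrary: either enantiomer can take either path.

Both paths change the same bonds. C3-C6 breaks. C3-C1 rises to a double bond, and C3 ends up in the ketene. C5-C6 rises to a double bond. C1-C5 drops to a single bond.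

The fork lies in the name of the product. One path runs `CC(=O)O[C:5]1=[CH:1][C:3](=O)[C@@H:6]1Cl>>CC(=O)O/[C:5]([CH:1]=[C:3]=O)=[CH:6]\Cl` and ends in the Z-alkene. The other runs `CC(=O)O[C:5]1=[CH:1][C:3](=O)[C@H:6]1Cl>>CC(=O)O/[C:5]([CH:1]=[C:3]=O)=[CH:6]/Cl` and ends in the E-alkene. In the Z-alkene the chlorine and the acetoxy oxygen lie on the same side of C5-C6, and in the E-alkene they lie on opposite sides.

Here is what a forecaster reasoned from the structures alone. The forecaster pictured two ways for C6 to turn as the ring opens: chlorine outward and hydrogen inward, or chlorine inward and hydrogen outward. The forecaster judged that chlorine outward would give the Z-alkene and chlorine inward would give the E-alkene. The forecaster argued that a substituent with lone pairs should prefer the outward turn. It reasoned that the electron pair of the breaking sigma bond would feed the forming pi system. It reasoned that an inward lone pair would then overlap with the filled end of that system, and that this overlap would be repulsive. It thought that an outward chlorine would avoid that contact and could help the emptying sigma orbital with its lone pair. It assumed that chlorine would act as such a substituent, while hydrogen would not. The forecaster expected that the Z-alkene path would have the lower barrier, and it guessed a size for the gap.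

The level is ωB97M-V/def2-TZVP//B3LYP-D3(BJ)/def2-SVP in the gas phase and the energies are given in electronic energy, unless something else is named; a barrier is counted from the reactant at its lowest located minimum. The blind forecast that the Z-alkene path would have the lower barrier holds: the barrier in electronic energy above the reactant at its lowest located minimum at ωB97M-V/def2-TZVP//B3LYP-D3(BJ)/def2-SVP in the gas phase on the Z-alkene path, 24.8 kcal/mol, is lower than that on the E-alkene path, 32.9 kcal/mol. On the size of the gap, the blind forecast of 4.0 kcal/mol for the gap by which the Z-alkene path would lie below the other, both barriers taken in electronic energy above the reactant at its lowest located minimum at ωB97M-V/def2-TZVP//B3LYP-D3(BJ)/def2-SVP in the gas phase, came out 4.1 kcal/mol too small.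

With both barriers in view, the Z-alkene path is favoured over the E-alkene path, of the paths computed. Between the two paths, the barrier in electronic energy above the reactant at its lowest located minimum at ωB97M-V/def2-TZVP//B3LYP-D3(BJ)/def2-SVP in the gas phase of the Z-alkene path lies 8.1 kcal/mol below that of the E-alkene path.

What do the saddle points themselves look like? The charges are IAO charges and the bond orders are of Wiberg's kind, in the IAO basis, at B3LYP-D3(BJ)/def2-SVP. For the breaking bond and the atom that carries the chlorine, the two paths are about the same in the share of its change in bond order that C3-C6 has made and the charge on C6, all at the transition state. The other end of that bond is C3, which becomes the ketene carbon. The calculation places a charge of 0.40 e on C3 at the Z-alkene transition state, and beside it stands a charge of 0.42 e on C3 at the E-alkene transition state.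

Now the far side of each path, the separated products. The reaction energy in electronic energy between the separate, relaxed molecules of the two sides at ωB97M-V/def2-TZVP//B3LYP-D3(BJ)/def2-SVP in the gas phase on the E-alkene path, 2.2 kcal/mol, and that on the Z-alkene path, 2.1 kcal/mol, are about the same.

One further pair of barriers remains. The barrier in electronic energy above the reactant at its lowest located minimum at B3LYP-D3(BJ)/def2-SVP in the gas phase on the Z-alkene path, 21.3 kcal/mol, is lower than that on the E-alkene path, 29.7 kcal/mol.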